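`C=[C:6]=[O:2].C/[CH:9]=[CH:1]\N`

Two bonds form in this reaction, C9-C6 and C1-O2, and the first thing I ask as a bench chemist is this: which other reactions change the same bonds, and what do their barriers say about mine?

Start with the drawings. One partner is `C=[C:6]=[O:2]`, a cumulated system in which C6 carries a double bond to O2 and a second double bond to a terminal methylene carbon. The other is `C/[CH:9]=[CH:1]\N`, where the C1-C9 double bond carries an amino group on C1 and a methyl group on C9. The product is `C=[C:6]1[O:2][C@@H:1](N)[C@H:9]1C`. In it C6, O2, C1 and C9 make a ring of four atoms, and the methylene group still hangs off C6 by its double bond. Reading the two sides against one another, C9-C6 forms and C1-O2 forms. C1-C9 drops to a single bond. C6-O2 drops to a single bond as well. Nothing is split off, and the amino and methyl groups stay where they were, now on neighbouring ring carbons.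

How high is the climb to that ring? The convention comes ahead of the figures: barriers are counted from the complex of the two partners; unless something else is named they are given in electronic energy, in the gas phase, at ωB97M-V/def2-TZVP//B3LYP-D3(BJ)/def2-SVP. For this pair the calculation finds a barrier of 22.2 kcal/mol in electronic energy above the complex of the two partners at ωB97M-V/def2-TZVP//B3LYP-D3(BJ)/def2-SVP in the gas phase. Where does the product end up relative to the start? The path closes with a reaction energy of -9.6 kcal/mol in electronic energy between the minima at the two ends of the path at ωB97M-V/def2-TZVP//B3LYP-D3(BJ)/def2-SVP in the gas phase.

Now back to the opening question. What ties the related reactions together?

The class is defined by the bonds that form and change their bond order (C9-C6 and C1-O2 form, and C1-C9 and C6-O2 change their bond order), by two reactant molecules and by the RGD1 data set, computed anew at B3LYP-D3(BJ)/def2-SVP; nothing else is shared by rule. The numbers of the class are counted over 40 of the reactions of this class from the RGD1 data set that we have computed anew, each with a path of our own that joins its two ends.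

Over that set the anchor is a median barrier of the class of 58.0 kcal/mol in electronic energy above the complex of the two partners. Beside it stands a 90th-percentile barrier of the class of 71.6 kcal/mol. For the energy balance the set has a median reaction energy of the class of 8.9 kcal/mol in electronic energy.

What does the card say for my pair when my pair is kept out of the count? Here the class card's estimate of 58.7 kcal/mol for the barrier in electronic energy above the complex of the two partners at ωB97M-V/def2-TZVP//B3LYP-D3(BJ)/def2-SVP in the gas phase, made without this reaction, came out 36.5 kcal/mol too high. How good is this kind of estimate across the set? The test gives a mean absolute error of 12.3 kcal/mol for the card's own estimate of the barrier in electronic energy (the median of the other members), each member left out in turn, and for 5% of the members the left-out estimate lies within two kcal/mol of the calculated barrier.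

The last matter is the geometry at the top of the climb, where the reacting atoms form a ring of four atoms. How far apart are the bonding partners there? Across the set the calculations show a 90th-percentile C9-C6 length of 2.07 Å at the transition states of the class and a 90th-percentile C1-O2 length of 2.36 Å. For the carbon-carbon contact, the class card's estimate of 1.85 Å for C9-C6 at the transition state, made without this reaction, came out 0.24 Å too long. For the carbon-oxygen contact, the class card's estimate of 2.12 Å for C1-O2 at the transition state, made without this reaction, came out 0.27 Å too short. The optimised saddle point of this reaction has C9-C6 at 1.61 Å and C1-O2 at 2.39 Å at the transition state. Which of the two new bonds has come further at that point? A word on the yardstick: the bond orders are of Wiberg's kind, in the IAO basis, at B3LYP-D3(BJ)/def2-SVP. By that yardstick, at the transition state, C1-O2 is less advanced than C9-C6, and along the path the saddle point is central.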